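`COC(C[C:1]#[CH:2])OC.C[S:6][OH:8]`

On the left stand two molecules. In the first, C1 and C2 are joined by a triple bond. C2 is the end of the chain and carries one hydrogen. C1 carries a methylene group, and the next carbon along bears two methoxy groups. In the second molecule, S6 bears a methyl group and O8, and O8 bears H8.

The reaction as drawn is `COC(C[C:1]#[CH:2])OC.C[S:6][OH:8]>>COC(C/[CH:1]=[CH:2]/[S@:6](C)=[O:8])OC`. As drawn, from left to right, this step is a syn addition of a sulfenic acid to an alkyne over five centres, giving the vinyl sulfoxide.

On the right, the former H8 stands on C1, S6 stands on C2, and O8 stands on S6, which still bears its methyl group. Two bonds form, C1-H8 and C2-S6, and one breaks, O8-H8. C1-C2 is triple on the left and double on the right, and S6-O8 is single on the left and double on the right. The methyl group on S6 and the two methoxy groups are attached in the same way on both sides of the drawing. The drawing leaves open where on the path the transition state comes, how high it stands, and how the bonds change relative to one another.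

Now for the calculation. What follows is electronic energy at B3LYP-D3(BJ)/def2-SVP in the gas phase wherever nothing else is named, with each barrier counted from the complex of the two partners. By bond order is meant the Wiberg bond order in the IAO basis. Take O8, H8 and C1, and with them C2 and S6: at 25% of the stretch of the path in which the bonds change the electronic energy at B3LYP-D3(BJ)/def2-SVP in the gas phase is 16.8 kcal/mol above the complex of the two partners, with C1-H8 at 1.76 Å (bond order 0.13), C2-S6 at 2.51 Å (0.20), O8-H8 at 1.01 Å (0.73).

Where does the transition state lie? The transition state comes at 44% of the stretch of the path in which the bonds change. Judged by how far the bond changes have come at the transition state, 40% on average (under 40% early, over 60% late), the transition state is central; the per cent of the stretch says where it lies on the way, which is another measure.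

How high is the barrier at that point? The calculation gives a 20.7 kcal/mol barrier in electronic energy above the complex of the two partners at B3LYP-D3(BJ)/def2-SVP in the gas phase. Beside it stands a 22.6 kcal/mol barrier in electronic energy above the complex of the two partners at ωB97M-V/def2-TZVP//B3LYP-D3(BJ)/def2-SVP in the gas phase.

Both O8-H8 and C1-H8 involve H8. Do these two bonds change together or one after the other? Along the path O8-H8 and C1-H8 change together. O8-H8 and C1-H8 are about equally far along at the transition state. The path has a single stage.

The remaining new bond is C2-S6. At what point of the stretch is it half changed? C2-S6 is half changed at 44% of the stretch of the path in which the bonds change.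

Back to C1, C2, S6, O8 and H8 once more: at 99% of the stretch of the path in which the bonds change the electronic energy at B3LYP-D3(BJ)/def2-SVP in the gas phase is 6.3 kcal/mol below the complex of the two partners, with C1-H8 at 1.10 Å (bond order 0.86), C2-S6 at 1.87 Å (0.83), O8-H8 at 1.88 Å (0.06). At 99% of that stretch the path is not yet at its end: the energy there lies 7.7 kcal/mol above the minimum at the product end of the path. The step carries a reaction energy of -14.0 kcal/mol in electronic energy between the minima at the two ends of the path at B3LYP-D3(BJ)/def2-SVP in the gas phase. The def2-SVP basis is too small for the bonds of oxidised sulfur. On the same geometries the more reliable ωB97M-V/def2-TZVP gives this step a reaction energy of -23.2 kcal/mol.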